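At the reactant end of the path, every bond stands as on the left of this reaction: `O=[S:8]1(=O)[CH2:6][CH:4]=[CH:9][C@@H:2]1c1ccco1>>O=[S:8]=O.c1coc(/[CH:2]=[CH:9]/[CH:4]=[CH2:6])c1`. As drawn, from left to right, this step is a cheletropic loss of sulfur dioxide from a 3-sulfolene to a diene.

The left side is one molecule, `O=[S:8]1(=O)[CH2:6][CH:4]=[CH:9][C@@H:2]1c1ccco1`. Its ring has five members, running S8, C6, C4, C9, C2 and back to S8. The sulfur atom S8 carries two oxygen atoms, each drawn with a double bond, and its two carbon neighbours in the ring are C6 and C2. These two neighbours differ in what they bear. C6 is a methylene carbon, with two hydrogens and no other group. C2 bears one hydrogen and a furan ring, joined through the furan carbon next to the furan oxygen, and C2 is drawn as a stereocentre. So one of the two carbons on sulfur has a ring substituent and the other has none. Between them lie C4 and C9, each with one hydrogen. C4 is bonded to C6, C9 is bonded to C2, and C4-C9 is the one carbon-carbon double bond of the five-membered ring.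

The right side is two molecules. The first, `O=[S:8]=O`, is sulfur dioxide: S8 with its two oxygen atoms and no carbon neighbour. The second is the diene `[CH2:6]=[CH:4]/[CH:9]=[CH:2]/c1ccco1`, an open chain running C2, C9, C4, C6, with the furan ring on C2 at one end and a methylene end at C6.

Two bonds break on the way from left to right: C6-S8 breaks, and C2-S8 breaks. Three carbon-carbon bonds of the chain change their order. C6-C4 rises to a double bond, C9-C2 rises to a double bond, and C4-C9 drops to a single bond. The diene is drawn trans across C9-C2, with the furan ring and C4 on opposite sides. C2 is a stereocentre on the left and a double-bond carbon on the right. The furan ring stays bonded to C2 and is drawn alike on both sides, and C2, C9, C4 and C6 each keep their hydrogens.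

At B3LYP-D3(BJ)/def2-SVP in the gas phase: electronic energies, counted from the minimum at the reactant end of the path; a bond's progress is the share made of its change in Wiberg bond order between the path's two ends. The barrier comes to 12.2 kcal/mol, the reaction energy to -4.3 kcal/mol. At the saddle point C6-S8 measures 2.08 Å (bond order 0.51) and C2-S8 measures 2.45 Å (bond order 0.27). There the two breaking bonds have come 47% of their way on the mean; in its class, 408 steps computed alike, the median is 54% and eight of ten lie between 50% and 58%: this step lies under the lower end of that span. Cut in two at their median reaction energy, +1.1 kcal/mol, these steps stand so: the half with the lower reaction energies has its saddle points at a median of 54%, the other half at 55%: within a point of each other: in this class the two halves do not part; this step is of the half with the lower reaction energies. Beside two other classes computed alike, from the most downhill on, each with its median reaction energy and the median of how far the bonds have come at its saddle points: a loss of carbon dioxide from a dioxazolone to an isocyanate (the Lossen type), 65 steps: -46.0 kcal/mol, 45%; a transfer of two hydrogens from an amine borane to a carbonyl group, 97 steps: -15.3 kcal/mol, 38%; this step's class, 408 steps: +1.1 kcal/mol, 54%. A next step of this step's class has 4 points to allow for around the class's median: eight of ten or more of its steps keep within that. With the geometries unchanged, a better level, ωB97M-V/def2-TZVP, gives this step a barrier of 26.6 kcal/mol. For steps of this kind ωB97M-V/def2-TZVP puts the reaction energy about 13 kcal/mol higher than B3LYP-D3(BJ)/def2-SVP does, which would make it about +9 kcal/mol for this step. In electronic energy the step is therefore uphill, not downhill. At ωB97M-V/def2-TZVP the median reaction energy for this step's class would be about +14 kcal/mol in place of +1.1 kcal/mol.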